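`FC(F)(F)[c:4]1[n:6][n:5][n:9](-c2ccoc2)[n:8]1`

The bonds at issue are C4-N6 and N9-N5, both in the ring on the left of `FC(F)(F)[c:4]1[n:6][n:5][n:9](-c2ccoc2)[n:8]1>>FC(F)(F)[C:4]#[N+:8][N-:9]c1ccoc1.[N:6]#[N:5]`. The step drawn here, read from left to right, is a loss of dinitrogen from a 2-substituted tetrazole to a nitrile imine. The reactant is a tetrazole, a five-membered ring of one carbon and four nitrogens, read round as C4, N6, N5, N9, N8. C4 carries a trifluoromethyl group, and N9 carries a furan ring, attached through a carbon that is not bonded to the furan oxygen. N6 and N5 are the adjacent ring nitrogens between C4 and N9, and C4-N6 and N9-N5 are their bonds to the rest of the ring. Both of these bonds break, and no bond is drawn as forming. N5 and N6 depart as dinitrogen, with N5-N6 drawn as a triple bond. The other product is an open chain with N8 as its middle atom. C4-N8 is drawn there as a triple bond, N8 bears a formal positive charge, and N9 bears a formal negative charge. The geometries are those optimised in the gas phase, and a solvent model enters by single-point energies on them; every barrier here is an electronic energy at B3LYP-D3(BJ)/def2-SVP; each barrier stands above the reactant at its lowest located minimum. In the gas phase this step's barrier is 39.6 kcal/mol; in a conductor-like polarizable continuum model of toluene it is 41.1 kcal/mol; the shift with the change of medium is +1.5 kcal/mol. Looking at all 274 counted steps of this class, the shift of the barrier has +1.7 kcal/mol as its median and +0.6 kcal/mol to +2.0 kcal/mol as the span of eight in ten; this step belongs to those counted and lies within that span. Should a further step of the class come up, to get the barrier in the conductor-like model of toluene, add 1.7 kcal/mol to the one in the gas phase, the margin being 1.1 kcal/mol, the farthest that the span runs from its median; the margin tells how well the one medium's barrier can stand in for the other's, nothing on the continuum model's accuracy; at 1.1 kcal/mol the margin is over half of the median's 1.7 kcal/mol: the rule says which way the barrier shifts rather than how far. With this step's own numbers the rule reads 39.6 kcal/mol plus 1.7 kcal/mol, or 41.3 kcal/mol; computed in the conductor-like model of toluene, the barrier is 41.1 kcal/mol, so that 0.2 kcal/mol lies between the two, inside the margin; had nothing been added, 1.5 kcal/mol would lie between the two.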